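In the drawn reaction `COC(=O)[C@@H]1C[C@@:9]2(C(=O)OC)[CH:2]=[CH:7][C@@H:3]1[O:4][C:1]2=O>>COC(=O)[C@@H]1C[C:9](C(=O)OC)=[CH:2][CH:7]=[CH:3]1.O=[C:1]=[O:4]`, the bridgehead C9 carries a methyl ester group. Its other neighbours are the carbonyl carbon C1, the alkene carbon C2 and a ring methylene group. The bridgehead C3 carries one hydrogen, and its other neighbours are O4, the alkene carbon C7 and a ring carbon that bears the second methyl ester group. C2 and C7 each carry one hydrogen. C1 carries a carbonyl oxygen and is bonded otherwise to C9 and O4.

As drawn, from left to right, this step is a retro-Diels-Alder loss of carbon dioxide from the bicyclic adduct of a 2-pyrone and an alkene.

What are the molecules at the two ends? The reactant is a bicycle with C9 and C3 as its bridgeheads. Three bridges join them: the alkene C2-C7, the lactone bridge of C1 and O4, and the bridge of the methylene group and the ester-bearing ring carbon. One product is `COC(=O)[C@@H]1C[C:9](C(=O)OC)=[CH:2][CH:7]=[CH:3]1`, a six-membered carbocycle that still holds both ester groups. The other is `O=[C:1]=[O:4]`, made of C1, O4 and the carbonyl oxygen.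

Which bonds break? C9-C1 breaks, and C3-O4 breaks. Both of them tie the lactone bridge to the bridgeheads, and no other bridge loses its hold on C9 or C3.

What becomes of the bonds that remain? C9-C2 rises to a double bond. C7-C3 rises to a double bond. C2-C7 drops to a single bond. In the departing fragment, O4-C1 rises to a double bond. The ring left behind holds a conjugated diene that runs through C9, C2, C7 and C3, with a methyl ester group on C9 at one end of it.

What is drawn alike on both sides? The methylene group still joins C9 to the ester-bearing ring carbon, and that carbon, still saturated, keeps its hydrogen and its ester group beside C3. The ester group on C9 also stays in place.

Where on the path from the reactant to the products does the saddle point of this step lie, and where does that stand among steps of its kind?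

Counted from the minimum at the reactant end of the path, the energies are electronic, at B3LYP-D3(BJ)/def2-SVP in the gas phase; how far a bond has come is measured by the share made of its change in Wiberg bond order from end to end of the path. The barrier comes to 28.6 kcal/mol, the reaction energy to -16.6 kcal/mol. At the saddle point C9-C1 measures 1.84 Å (bond order 0.55) and C3-O4 measures 2.13 Å (bond order 0.29). There the two breaking bonds have come 54% of their way on the mean; in its class, 246 steps computed alike, the median is 54% and eight of ten lie between 53% and 55%: this step lies at that median. Cut in two at their median reaction energy, -9.5 kcal/mol, these steps stand so: the more downhill half has its saddle points at a median of 54%, the other half at 54%: within a point of each other: in this class the two halves do not part; this step is of the more downhill half. The 167 classes computed alike, cut in three by their median reaction energies: in the most downhill third (-107.9 kcal/mol to -35.0 kcal/mol) the classes' saddle points lie at a median of 26%, in the middle third at 39%, in the third at the uphill end (-7.8 kcal/mol to +38.4 kcal/mol) at 51%; this step's class, at -9.5 kcal/mol, is of the middle third; for related steps textbooks know this direction, the more downhill the earlier the saddle point, as the Hammond postulate. Of every 100 steps of this step's class 0 have the bond in C9-C1's place further along at the saddle point, 100 the one in C3-O4's place, and in 0 the two are level or no call can be made; in this step C3-O4 is the further along. In this step's class the bonds have come within one point of the class's median in eight of ten or more of the steps: so much to allow for on a next step of the class. With the geometries unchanged, a better level, ωB97M-V/def2-TZVP, gives this step a barrier of 35.9 kcal/mol and a reaction energy of -11.7 kcal/mol.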